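`C[Si](C)(C)[N:6]=[N+:4]=[N-:8].CC[C:2]#[CH:5]>>CC[c:2]1[n:6]([Si](C)(C)C)[n:4][n:8][cH:5]1`

`C[Si](C)(C)[N:6]=[N+:4]=[N-:8].Br[C:2]#[CH:5]>>C[Si](C)(C)[n:6]1[n:4][n:8][cH:5][c:2]1Br`

The pair shown is made of two reactions of a single class: from left to right as drawn, a 1,3-dipolar cycloaddition of an azide to an alkyne each time.

The ethyl member and the bromo member share one azide on the left-hand side: a chain of three nitrogens, N6, N4 and N8, with a trimethylsilyl group on N6, a formal positive charge on N4 and a formal negative charge on N8. The second molecule on the left-hand side of each member is a terminal alkyne, its triple bond between C2 and C5, with hydrogen on C5. The right-hand side of each member is one molecule, a triazole: a ring of five atoms in the sequence N6, N4, N8, C5, C2. The bonds it has that the left-hand side lacks are N6-C2 and N8-C5, the two that close the ring. No connection between atoms is gone. What is gone is the triple bond between C2 and C5 and the formal charges on N4 and N8; C2-C5, N6-N4 and N4-N8 are now bonds of the ring. The one group that is changed stands on C2: an ethyl group in the ethyl member, a bromine atom in the bromo member. On the left-hand side it sits on an alkyne carbon, on the right-hand side on a ring carbon bonded to N6, and on both sides on an atom whose bonds change.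

Lower means further towards the negative; at 1.0 kcal/mol or less apart, two reaction energies are too close to call; either member's reaction energy is a difference between the separate, relaxed molecules of the two sides: right-hand side less left-hand side; the four numbers rest on the structures optimised at B3LYP-D3(BJ)/def2-SVP; gas phase and electronic energy are common to the four reaction energies.

At M06-2X/def2-TZVP the reaction energy of the ethyl member is -62.4 kcal/mol and that of the bromo member -66.9 kcal/mol: a difference of 4.5 kcal/mol, and the bromo member lies lower.

At ωB97M-V/def2-TZVP the ethyl member shows a reaction energy of -65.9 kcal/mol, the bromo member one of -70.8 kcal/mol, so that the bromo member lies 4.9 kcal/mol lower.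

The difference, the bromo member's reaction energy less the ethyl member's, is what a formal exchange would cost or give: the bromo member's reaction forwards together with the ethyl member's backwards.

Between M06-2X/def2-TZVP and ωB97M-V/def2-TZVP the shifts in reaction energy are -3.5 kcal/mol for the ethyl member, -3.9 kcal/mol for the bromo member: the difference goes from -4.5 kcal/mol to -4.9 kcal/mol, a change of 0.4 kcal/mol.

The count for this class covers 420 pairs built from 327 reactions: a pair's difference changes by a median of 0.2 kcal/mol, against 3.4 kcal/mol for a reaction energy alone, both as sizes; in eight pairs out of ten the change is 0.4 kcal/mol or less; a lower member is named at M06-2X/def2-TZVP in 291 pairs; at ωB97M-V/def2-TZVP that member stays lower in 268, gives way in none, and the call is too close in 23; this pair is part of that count.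

If the pair is a new one of this class, the difference at M06-2X/def2-TZVP is kept as the estimate at ωB97M-V/def2-TZVP, with 0.4 kcal/mol either way covering eight cases out of ten; the ranking is kept in 268 of 291 ranked pairs; one reaction energy alone shifts by 3.4 kcal/mol in the median, at least double the 0.2 kcal/mol of a difference; the accuracy of either level is not what these counts test.

In this pair the difference changes by 0.4 kcal/mol, within the rule's 0.4 kcal/mol; at M06-2X/def2-TZVP as at ωB97M-V/def2-TZVP, the lower reaction energy belongs to the bromo member.

How often such an estimate holds was counted on some computed cases of the class; for further cases it may hold less often.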